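`[H]/N=[C:3](\[C:5](N)=N/[H])[CH2:6][C:1](C)=O`

Four atoms, C1, C3, C5 and C6, make up the ring of the reacting atoms at the saddle point of this step: `[H]/N=[C:3](\[C:5](N)=N/[H])[CH2:6][C:1](C)=O>>N=[C:3]=[CH2:6].[H]/N=[C:5](/N)[C:1](C)=O`. The steps classed with this one are steps that start from one molecule, taken from two public data sets and computed anew; they share one pattern of bonds with it: a carbon-carbon bond forms, two carbon-carbon bonds break and a carbon-carbon single bond becomes a double bond. The class takes in which changing bonds share an atom and leaves out all else in a structure; in size the members go up to 10 non-hydrogen atoms. What do you find at these four atoms in the drawing? Take C1 to begin with: it is the carbonyl carbon of a ketone, and it carries a methyl group beside its oxygen. C6 is a methylene carbon, and it joins C1 to C3. C3 has a double bond to a nitrogen that bears one hydrogen, and a single bond to C5. C5 also has a double bond to a nitrogen bearing one hydrogen, and it carries an amino group as well. You now have the whole chain from the ketone to the amino group in view. And which bonds change between these atoms? C6-C1 breaks and C5-C3 breaks, while a new bond, C5-C1, forms, and C6-C3 rises to a double bond. What do you get from the one molecule? You get two. In the smaller one, C3 bears two double bonds, one to its nitrogen and one to C6, and C6 is a methylene end. In the other, the new C5-C1 bond joins the imine carbon directly to the ketone carbon. Measured from the minimum at the reactant end of the path, the two barriers share one level, B3LYP-D3(BJ)/def2-SVP, which also gave geometries and harmonic frequencies; the gas counts as ideal, 1 atm, 298.15 K; in this class one molecule passes through the saddle point. A Gibbs free energy of activation adds to the electronic barrier the changes in zero-point energy, thermal enthalpy and, times minus the temperature, entropy. This step's barrier goes from 79.8 kcal/mol in electronic energy to 78.4 kcal/mol in free energy: by -1.4 kcal/mol. Counted over 406 of the class's steps, the correction has a median of -2.1 kcal/mol; the middle four fifths reach from -3.5 kcal/mol to -1.0 kcal/mol; the step told here lies inside that range. The rule to carry over: electronic barrier less 2.1 kcal/mol gives the barrier in free energy, within 1.4 kcal/mol for at least four in five counted steps. Tried on this step: 79.8 kcal/mol with 2.1 kcal/mol taken off comes to 77.7 kcal/mol; the calculation gives 78.4 kcal/mol: 0.7 kcal/mol off, inside the margin.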